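`C[CH2:8]/[CH:2]=[CH:5]\[CH:6]=[CH2:7]>>C/[CH:8]=[CH:2]/[CH:5]=[CH:6]\[CH3:7]`

`c1ccc([CH2:8]/[CH:2]=[CH:5]\[CH:6]=[CH2:7])cc1>>c1ccc(/[CH:8]=[CH:2]/[CH:5]=[CH:6]\[CH3:7])cc1`

As drawn, from left to right, either reaction is a [1,5]-sigmatropic hydrogen shift.

Both reactions take place on the same stretch of five carbons, the open chain C7, C6, C5, C2, C8. In the reactants of the methyl member and the phenyl member alike, C7 is a methylene end, double-bonded to C6. C6 is single-bonded to C5, C5 is double-bonded to C2, and C2 is single-bonded to C8. Each reactant is therefore an open-chain conjugated diene, with the saturated carbon C8 joined to it at C2. C8 carries H8, one further hydrogen and the group.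

In both members, the H8-C7 bond forms and the H8-C8 bond breaks in the same step. C6-C7 and C2-C5 drop to a single bond, while C8-C2 and C5-C6 rise to a double bond.

The one group that differs is the group on C8: a methyl group in the methyl member, a phenyl ring in the phenyl member. It sits directly on a reacting atom, the carbon whose bond to H8 breaks, and it stays bonded there.

Each product is again an open-chain conjugated diene, and C7 with H8 is now a methyl group at one end of it. At the other end, the product of the methyl member has a second methyl group, and that of the phenyl member has the phenyl ring on the double-bonded carbon C8.

All barriers here are electronic energies in the gas phase; the two barriers have the same kind of zero: the reactant at its lowest located minimum; each structure is the one optimised at B3LYP-D3(BJ)/def2-SVP, whatever the level of its energy; gaps of 1.0 kcal/mol or less are left uncalled. At M06-2X/def2-TZVP the barrier is 37.9 kcal/mol for the methyl member and 34.9 kcal/mol for the phenyl member: the two lie 3.0 kcal/mol apart, and the phenyl member has the lower barrier. At ωB97M-V/def2-TZVP the calculation gives 38.0 kcal/mol for the methyl member and 35.4 kcal/mol for the phenyl member; between the two lies a gap of 2.6 kcal/mol, the phenyl member being the lower. With the change of level the methyl member's barrier moves by +0.1 kcal/mol and the phenyl member's by +0.5 kcal/mol; the gap, the phenyl member's barrier less the methyl member's, goes from -3.0 kcal/mol to -2.6 kcal/mol: a move of 0.4 kcal/mol. Taking the counted pairs of the class together, 155 pairs of 114 reactions, a single barrier moves by a median of 0.2 kcal/mol, the gap of a pair by a median of 0.2 kcal/mol, signs left aside; eight of ten gaps stay within 0.4 kcal/mol; of the 61 pairs whose gap is called at M06-2X/def2-TZVP, the order at ωB97M-V/def2-TZVP is the same in 56, the reverse in none and too close to call in 5; this pair is among those counted. If a further pair of this class is in question, take the gap at M06-2X/def2-TZVP as the estimate of the gap at ωB97M-V/def2-TZVP, usually to within 0.4 kcal/mol; the barriers themselves move no further in this class: 0.2 kcal/mol in the median against 0.2 kcal/mol; these numbers leave aside how near either level comes to the truth. For this pair the gap's move is 0.4 kcal/mol: within the 0.4 kcal/mol that covers eight cases of ten; and the order stands: the lower barrier is the phenyl member's at M06-2X/def2-TZVP and at ωB97M-V/def2-TZVP.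

How often such an estimate holds was counted on some computed cases of the class; for further cases it may hold less often.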